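We begin with the ring of atoms in which the bonds change, and we put the whole step on the board: `[N-:2]=[N+:3]=[O:7].C/[CH:4]=[CH:6]/C1CCC1>>C[C@@H:4]1[N:2]=[N:3][O:7][C@H:6]1C1CCC1`. At the saddle point N2, N3, O7, C6 and C4 form a ring of five atoms. As drawn, from left to right, this step is a 1,3-dipolar cycloaddition of nitrous oxide to an alkene. Let us read the two partners atom by atom. In `[N-:2]=[N+:3]=[O:7]` the chain runs from N2 through N3 to O7, with the positive formal charge on N3 and the negative one on N2. In `C/[CH:4]=[CH:6]/C1CCC1` the double bond joins C4 and C6; C4 carries the methyl group and C6 the cyclobutyl group. Two bonds form, O7-C6 and N2-C4. C6-C4 drops to a single bond, and so does O7-N3.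

Now the open questions. How high does the saddle point stand above the separated molecules? How much energy lies between the two sides of the reaction? And how far do these numbers differ from one level of theory to another?

The saddle point and the minima on both sides are optimised at B3LYP-D3(BJ)/def2-SVP, and we call this the geometry's own level. Every other level on our board is a single point on those geometries. For the energies we fix one convention: unless something else is named, an energy here is an electronic energy at B3LYP-D3(BJ)/def2-SVP in the gas phase and a barrier is counted from the separated molecules. Our reference for the climb is a barrier that comes to 22.3 kcal/mol above the separated molecules, in electronic energy at B3LYP-D3(BJ)/def2-SVP in the gas phase. Across the whole step the calculation gives a reaction energy that comes to -10.4 kcal/mol between the separate, relaxed molecules of the two sides, in electronic energy at B3LYP-D3(BJ)/def2-SVP in the gas phase.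

Now we take the other levels one at a time. Two of them share one basis set, and we look at that pair next. The pair opens with a barrier that comes to 25.5 kcal/mol above the separated molecules, in electronic energy at B3LYP/6-31G(d)//B3LYP-D3(BJ)/def2-SVP in the gas phase. Beside it we write a reaction energy that comes to -9.5 kcal/mol between the separate, relaxed molecules of the two sides, in electronic energy at B3LYP/6-31G(d)//B3LYP-D3(BJ)/def2-SVP in the gas phase. With B3LYP-D3(BJ)/def2-SVP as the reference, B3LYP/6-31G(d)//B3LYP-D3(BJ)/def2-SVP gives a barrier, counted from the separated molecules, that is 3.2 kcal/mol higher, in electronic energy in the gas phase. The second member of the pair brings a barrier that comes to 25.1 kcal/mol above the separated molecules, in electronic energy at M06-2X/6-31G(d)//B3LYP-D3(BJ)/def2-SVP in the gas phase. On the board next to it goes a reaction energy that comes to -20.9 kcal/mol between the separate, relaxed molecules of the two sides, in electronic energy at M06-2X/6-31G(d)//B3LYP-D3(BJ)/def2-SVP in the gas phase. With B3LYP-D3(BJ)/def2-SVP as the reference, M06-2X/6-31G(d)//B3LYP-D3(BJ)/def2-SVP gives a barrier, counted from the separated molecules, that is 2.8 kcal/mol higher, in electronic energy in the gas phase.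

Two levels remain, and we take the one with the reference's basis set next. Here we find a barrier that comes to 26.9 kcal/mol above the separated molecules, in electronic energy at ωB97X-D/def2-SVP//B3LYP-D3(BJ)/def2-SVP in the gas phase. For the two sides of the step we note a reaction energy that comes to -14.9 kcal/mol between the separate, relaxed molecules of the two sides, in electronic energy at ωB97X-D/def2-SVP//B3LYP-D3(BJ)/def2-SVP in the gas phase. With B3LYP-D3(BJ)/def2-SVP as the reference, ωB97X-D/def2-SVP//B3LYP-D3(BJ)/def2-SVP gives a barrier, counted from the separated molecules, that is 4.6 kcal/mol higher, in electronic energy in the gas phase. The final level on our board has a barrier that comes to 27.7 kcal/mol above the separated molecules, in electronic energy at ωB97M-V/def2-TZVP//B3LYP-D3(BJ)/def2-SVP in the gas phase. Its entry for the whole step is a reaction energy that comes to -15.0 kcal/mol between the separate, relaxed molecules of the two sides, in electronic energy at ωB97M-V/def2-TZVP//B3LYP-D3(BJ)/def2-SVP in the gas phase. With B3LYP-D3(BJ)/def2-SVP as the reference, ωB97M-V/def2-TZVP//B3LYP-D3(BJ)/def2-SVP gives a barrier, counted from the separated molecules, that is 5.4 kcal/mol higher, in electronic energy in the gas phase.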